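Exam question: in the step `C=C/[CH:5]=[N+:8](\C)[CH2-:1].CO[C:6]#[CH:2]>>C=C[C@H:5]1[N:8](C)[CH2:1][CH:2]=[C:6]1OC`, which bonds change, where does the transition state lie, and how do the new bonds change along the path?

Answer, starting from the structures. The azomethine ylide `C=C/[CH:5]=[N+:8](\C)[CH2-:1]` is a chain of three atoms, C5, N8 and C1. C5 carries a vinyl group and one hydrogen, and it is doubly bonded to N8. N8 carries a methyl group and the formal positive charge. C1 is a methylene end with the formal negative charge. The alkyne `CO[C:6]#[CH:2]` has a methoxy group on C6 and one hydrogen on C2.

The step drawn here, read from left to right, is a 1,3-dipolar cycloaddition of an azomethine ylide to an alkyne.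

The product `C=C[C@@H:5]1[C:6](OC)=[CH:2][CH2:1][N:8]1C` holds a five-membered ring with one nitrogen in it. Two bonds form, C5-C6 and C1-C2. C5-N8 drops to a single bond. C6-C2, a triple bond as drawn on the left, is a double bond on the right. The methoxy group stays on C6, the vinyl group on C5 and the methyl group on N8, and the formal charges on N8 and C1 are gone.

What the drawing leaves open is where on the path the transition state lies, how high the climb is, and how C5-C6 and C1-C2 share out their change. For the numbers that come, the level is B3LYP-D3(BJ)/def2-SVP in the gas phase, the energies are given in electronic energy and a barrier is counted from the complex of the two partners, unless something else is named. Also, the charges are IAO charges and the bond orders are of Wiberg's kind, in the IAO basis.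

Where does the transition state lie? 25% of the stretch of the path in which the bonds change lies before the transition state. The atoms to watch there are C5 with C6 and C1 with C2. In the calculation, 25% into the stretch of the path in which the bonds change, the electronic energy at B3LYP-D3(BJ)/def2-SVP in the gas phase stands at 5.3 kcal/mol above the complex of the two partners; C5-C6 is 2.48 Å long (bond order 0.17), C1-C2 is 2.53 Å long (0.20).

Which of the two new bonds has come further at this point? At the transition state, C1-C2 and C5-C6 are about equally far along. Is the transition state early or late? Early or late is judged here by the bond orders: on average the two forming bonds have come 17% of their way at the transition state (early under 40%, late over 60%), which makes it early; the place on the way, in per cent of the stretch, is a second measure.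

How high is the climb? In the calculation it comes out as a 5.3 kcal/mol barrier at B3LYP-D3(BJ)/def2-SVP in the gas phase, in electronic energy, above the complex of the two partners. Beside it stands a 5.5 kcal/mol barrier at ωB97M-V/def2-TZVP//B3LYP-D3(BJ)/def2-SVP in the gas phase, in electronic energy, above the complex of the two partners.

The path has a single stage. Do C5-C6 and C1-C2 change together or one after the other? Along the path C1-C2 and C5-C6 change together. At what place does each new bond reach the middle of its change? C5-C6 reaches half of its change at 51% of the stretch of the path in which the bonds change, and C1-C2 reaches half of its change at 48% of that stretch.

Look again at C5-C6 and C1-C2. Along the computed path, 98% into the stretch of the path in which the bonds change, the electronic energy at B3LYP-D3(BJ)/def2-SVP in the gas phase stands at 62.4 kcal/mol below the complex of the two partners; C5-C6 is 1.62 Å long (bond order 0.90), C1-C2 is 1.58 Å long (0.98). The point at 98% of that stretch is not the path's end: its energy stands 17.6 kcal/mol above the minimum at the product end of the path. The calculation finds a reaction energy of -80.0 kcal/mol at B3LYP-D3(BJ)/def2-SVP in the gas phase, in electronic energy, between the minima at the two ends of the path.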